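The bonds to make and break carry their labels in `N/[N:6]=[CH:9]\N.C=[CH:8][NH:3]N>>C=[CH:8][N:6](N)[C@@H:9](N)[NH:3]N`. The class of this step gathers steps that start from two molecules, drawn from a public data set and recomputed at one level, in each of which, as here, two carbon-nitrogen bonds form, a carbon-nitrogen bond breaks and a carbon-nitrogen double bond becomes a single bond. Of a structure only the changing bonds, and which of them have an atom in common, decide on membership; 10 non-hydrogen atoms is the largest member's size.

Each molecule has four non-hydrogen atoms, and neither carries a formal charge. In the left-hand molecule N6 is double-bonded to C9. N6 also bears an amino group, and C9 bears an amino group and one hydrogen. The right-hand molecule is a vinylhydrazine. C8 is the inner carbon of the vinyl group, with one hydrogen and a double bond to the methylene end, and it is bonded to N3. N3 bears one hydrogen and an amino group. N3-C8 breaks and C8-N6 forms, so the vinyl group ends up on N6 in place of N3. N3-C9 forms, and C9-N6 drops to a single bond. At the saddle point N3, C8, N6 and C9 make up a ring of four atoms. In the product N6 bears the vinyl group, its amino group and C9, and N3 bears C9, its hydrogen and its amino group. C9 is a stereocentre, drawn with one configuration, and bears N6, N3, its amino group and its hydrogen.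

Measured from the separated molecules, the two barriers share one level, B3LYP-D3(BJ)/def2-SVP, which also gave geometries and harmonic frequencies; each gas counts as ideal, 1 atm, 298.15 K; in this class two molecules meet at the saddle point. To the electronic barrier are added the changes in zero-point energy and thermal enthalpy and the entropy term, which is minus the temperature times the change in entropy. +13.8 kcal/mol: that is the correction of this step, whose barrier is 54.9 kcal/mol in electronic energy and 68.7 kcal/mol in free energy. At the saddle point the two partners travel and tumble as one body; the free motion that is lost shows in the entropy term, +13.9 kcal/mol by itself. In the 102 steps counted for this class the median correction is +13.9 kcal/mol, four in five from +12.0 kcal/mol to +15.1 kcal/mol; this step's correction lies inside that range. With only the electronic barrier of a further step in hand: add 13.9 kcal/mol, keep 1.9 kcal/mol as margin; at least four of five counted steps lay inside. For this step the sum is 68.8 kcal/mol, the computed barrier 68.7 kcal/mol: a gap of 0.1 kcal/mol, inside the margin.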